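I make molecules for a living, so I read the drawing ahead of any number. Start at the reactant end, where no bond has changed and there are only the two partners to look at. On one side is `[CH2:4]=[N+:1]([O-:8])C1CC1`: N1 carries the cyclopropyl ring and a formal positive charge, O8 is bonded to N1 and carries a formal negative charge, and C4 is a methylene end joined to N1 by a double bond. On the other side is `[CH:2]#[C:7]CCCC`, a terminal alkyne: C2 is the end carbon with its hydrogen, and C7 is the inner carbon that bears the butyl chain. With labels, the whole step reads `C1CC1[N+:1](=[CH2:4])[O-:8].CCCC[C:7]#[CH:2]>>CCCC[C:7]1=[CH:2][O:8][N:1](C2CC2)[CH2:4]1`.

As drawn, from left to right, this step is a 1,3-dipolar cycloaddition of a nitrone to an alkyne.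

Now read the two sides against each other. C4 ends up bonded to C7 and O8 ends up bonded to C2, so two bonds form: C4-C7 and O8-C2. Walk round the product and the new ring has five atoms: C7, C2, O8, N1 and C4. C4-N1 drops to a single bond, and C7-C2 drops from a triple to a double bond. N1 and O8 stay bonded to each other in the drawing, and in the product neither carries a formal charge. The cyclopropyl ring stays on N1, the butyl chain stays on C7, and the hydrogen stays on C2.

Throughout, energies are given in electronic energy at B3LYP-D3(BJ)/def2-SVP in the gas phase and a barrier is counted from the complex of the two partners, unless something else is named. For the bonds, bond orders are Wiberg bond orders in the IAO basis and charges are IAO charges.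

Take the two pairs of atoms that have to join, C4 with C7 and O8 with C2: 4% into the stretch of the path in which the bonds change, the electronic energy at B3LYP-D3(BJ)/def2-SVP in the gas phase stands at 9.8 kcal/mol above the complex of the two partners; C4-C7 is 2.62 Å long (bond order 0.07), O8-C2 is 2.46 Å long (0.07).

How high does the climb go? The calculation gives a barrier that comes to 17.6 kcal/mol above the complex of the two partners, in electronic energy at B3LYP-D3(BJ)/def2-SVP in the gas phase. Right beside it stands a barrier that comes to 20.7 kcal/mol above the complex of the two partners, in electronic energy at ωB97M-V/def2-TZVP//B3LYP-D3(BJ)/def2-SVP in the gas phase.

Where does the transition state lie? The transition state lies at 41% of the stretch of the path in which the bonds change.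

Is that transition state early or late? Early or late is judged here by the bond orders: on average the two forming bonds have come 33% of their way at the transition state (early under 40%, late over 60%), which makes it early; the place on the way, in per cent of the stretch, is a second measure. The path runs in one stage.

Back to C4-C7 and O8-C2 on the way down: 76% into the stretch of the path in which the bonds change, the electronic energy at B3LYP-D3(BJ)/def2-SVP in the gas phase stands at 4.5 kcal/mol below the complex of the two partners; C4-C7 is 1.69 Å long (bond order 0.86), O8-C2 is 1.76 Å long (0.76).

From the point at 76% of that stretch the energy has 33.5 kcal/mol yet to fall to the minimum at the product end of the path. The step has a reaction energy of -38.0 kcal/mol between the minima at the two ends of the path, in electronic energy at B3LYP-D3(BJ)/def2-SVP in the gas phase.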